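The question: for the step `NC(=O)[C@H:8]([CH:2]=[CH2:9])[O:7][C:1](C(F)(F)F)=[NH:4]>>NC(=O)/[CH:8]=[CH:2]/[CH2:9][NH:4][C:1](C(F)(F)F)=[O:7]`, how high is the barrier at each level of theory applied to its structures, and what is the reaction energy?

N4-C9 forms and O7-C8 breaks. Reactant and product are isomers, and the change stays within one chain of atoms. On the left, O7 links C8 to C1, and N4 is bound to C1 alone among the heavy atoms. On the right, N4 links C1 to C9, and O7 is bound to C1 alone. C1 keeps its trifluoromethyl group throughout, and C8 keeps its amide group. At C1, C1-O7 rises to a double bond and N4-C1 drops to a single bond. Along the carbon chain, C8-C2 rises to a double bond and C2-C9 drops to a single bond.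

The step drawn here, read from left to right, is a [3,3]-sigmatropic rearrangement of an allylic imidate to an amide (the Overman type).

At the saddle point the reacting atoms N4, C1, O7, C8, C2 and C9 form a ring of six atoms, and they lie roughly as in the chair form of cyclohexane. The saddle point and the minima on both sides were optimised at B3LYP-D3(BJ)/def2-SVP, and each other level here is a single point on those structures.

Two things are open. How high does the saddle point stand above the reactant, and where does the product lie? And how far do these numbers differ from level to level?

The level is B3LYP-D3(BJ)/def2-SVP in the gas phase, the energies are given in electronic energy and a barrier is counted from the reactant at its lowest located minimum, unless something else is named. For the saddle point of this step, the calculation gives a 29.7 kcal/mol barrier at B3LYP-D3(BJ)/def2-SVP in the gas phase, in electronic energy, above the reactant at its lowest located minimum. The overall change from reactant to product comes with a reaction energy of -20.7 kcal/mol at B3LYP-D3(BJ)/def2-SVP in the gas phase, in electronic energy, between the reactant and the product, each at its lowest located minimum.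

One single-point level is ωB97M-V/def2-TZVP. How high is the saddle point there? The step has a 34.6 kcal/mol barrier at ωB97M-V/def2-TZVP//B3LYP-D3(BJ)/def2-SVP in the gas phase, in electronic energy, above the reactant at its lowest located minimum. Its overall change comes with a reaction energy of -18.9 kcal/mol at ωB97M-V/def2-TZVP//B3LYP-D3(BJ)/def2-SVP in the gas phase, in electronic energy, between the reactant and the product, each at its lowest located minimum. In electronic energy in the gas phase, the change from B3LYP-D3(BJ)/def2-SVP to ωB97M-V/def2-TZVP//B3LYP-D3(BJ)/def2-SVP raises the barrier, counted from the reactant at its lowest located minimum, by 4.9 kcal/mol.

The other single-point level is ωB97X-D/def2-TZVP. What stands there for the saddle point? The step has a 34.7 kcal/mol barrier at ωB97X-D/def2-TZVP//B3LYP-D3(BJ)/def2-SVP in the gas phase, in electronic energy, above the reactant at its lowest located minimum. Its overall change comes with a reaction energy of -21.4 kcal/mol at ωB97X-D/def2-TZVP//B3LYP-D3(BJ)/def2-SVP in the gas phase, in electronic energy, between the reactant and the product, each at its lowest located minimum. In electronic energy in the gas phase, the change from B3LYP-D3(BJ)/def2-SVP to ωB97X-D/def2-TZVP//B3LYP-D3(BJ)/def2-SVP raises the barrier, counted from the reactant at its lowest located minimum, by 5.0 kcal/mol.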